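How does the step `CS[C:6]1=[CH:1][C@@H:11]2[O:5][C:2](=O)[C@@:9]1(C(F)(F)F)[CH:8]=[CH:4]2>>O=[C:2]=[O:5].CS[c:6]1[c:9](C(F)(F)F)[cH:8][cH:4][cH:11][cH:1]1` run, bond by bond, and how high is its barrier?

C9 carries the trifluoromethyl group and is bonded to C2, the carbonyl carbon of the bridge, to C8, and to C6, which bears the methylthio group. C11 carries a hydrogen and the ring oxygen O5, and its other neighbours are C1 and C4. The ring C9, C6, C1, C11, C4, C8 has its drawn double bonds at C6-C1 and C8-C4, and the ester unit of C2 and O5 bridges C9 and C11. Two bonds break as drawn, C9-C2 and C11-O5: C2 and O5 leave as carbon dioxide, and the ring remains as a benzene ring with the methylthio and trifluoromethyl groups on neighbouring carbons.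

As drawn, from left to right, this step is a retro-Diels-Alder loss of carbon dioxide from the bicyclic adduct of a 2-pyrone and an alkyne.

From the structures one would expect a single transition state with no intermediate, both breaking bonds lengthening on the same path. The forecaster reasoned that the trifluoromethyl group on C9 and the emerging benzene ring would weaken C9-C2 sooner than C11-O5. It argued that cleavage of C9-C2 would begin the second carbonyl of carbon dioxide, while the bridgehead carbon C11 should gain from the new ring only late. C9-C2 should therefore be the bond further along at the transition state. The forecaster judged that a strongly exothermic step on a ring already close to benzene would have an early transition state.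

Barriers are counted from the minimum at the reactant end of the path; unless something else is named they are given in electronic energy, in the gas phase, at B3LYP-D3(BJ)/def2-SVP. Charges are IAO charges and bond orders are Wiberg bond orders in the IAO basis.

How many stages does the path have? The blind forecast that the path would run in one stage holds: the path has a single stage.

The atoms to watch are C9, C2, C11 and O5: 27% into the stretch of the path in which the bonds change, the electronic energy at B3LYP-D3(BJ)/def2-SVP in the gas phase stands at 12.7 kcal/mol above the minimum at the reactant end of the path; C9-C2 is 1.71 Å long (bond order 0.71), C11-O5 is 1.85 Å long (0.54).

Where does the transition state lie? The transition state comes at 35% of the stretch of the path in which the bonds change. The blind forecast that the transition state would be early holds: judged by how far the bond changes have come at the transition state, 39% on average (under 40% early, over 60% late), the transition state is early; the per cent of the stretch says where it lies on the way, which is another measure.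

How high is the transition state? The calculation gives a barrier in electronic energy above the minimum at the reactant end of the path at ωB97M-V/def2-TZVP//B3LYP-D3(BJ)/def2-SVP in the gas phase that comes to 18.7 kcal/mol, beside a barrier in electronic energy above the minimum at the reactant end of the path at B3LYP-D3(BJ)/def2-SVP in the gas phase that comes to 13.5 kcal/mol. The blind forecast of 28.0 kcal/mol for the barrier in electronic energy above the minimum at the reactant end of the path at B3LYP-D3(BJ)/def2-SVP in the gas phase was 14.5 kcal/mol too high.

Do C9-C2 and C11-O5 change at one moment or in turn? The blind forecast that C9-C2 would change before C11-O5 along the path does not hold: along the path C11-O5 changes before C9-C2. In numbers, C11-O5 is half changed at 34% of the stretch of the path in which the bonds change, while C9-C2 is half changed at 51% of that stretch.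

Back to C9, C2, C11 and O5 at the close of the stretch: 100% into the stretch of the path in which the bonds change, the electronic energy at B3LYP-D3(BJ)/def2-SVP in the gas phase stands at 25.1 kcal/mol below the minimum at the reactant end of the path; C9-C2 is 2.39 Å long (bond order 0.07), C11-O5 is 2.41 Å long (0.02). At 100% of that stretch the path is not yet at its end: the energy there lies 28.8 kcal/mol above the minimum at the product end of the path. The step has a -53.9 kcal/mol reaction energy in electronic energy between the minima at the two ends of the path at B3LYP-D3(BJ)/def2-SVP in the gas phase.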